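`C=[C:8]=[CH:3][N:6]=[C:2]=[CH:5]C`

Student: If a paper quotes one barrier for this ring closure, how far does that number depend on the level at which it was evaluated?

Tutor: Start with the ring of atoms in which the bonds change. At the saddle point the reacting atoms C8, C3, N6, C2 and C5 form a ring of five atoms. The open chain is `C=[C:8]=[CH:3][N:6]=[C:2]=[CH:5]C`. In it C8 is the central carbon of an allene unit, C3 links that unit to N6, and N6 is doubly bonded to C2, which in turn is doubly bonded to C5, the carbon that carries the methyl group. The two ends of this chain of five atoms are C8 and C5, and C5-C8 is the one new bond. With it in place the molecule is `C=[C:8]1[CH:3]=[N+:6]=[C-:2][CH:5]1C`. As drawn, C5-C2 drops to a single bond, C3-C8 drops to a single bond, and C3-N6 rises to a double bond. N6 then carries a formal positive charge and C2 a formal negative one, while the methylene group stays outside on C8.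

The saddle point and the minima on both sides of it were optimised at B3LYP-D3(BJ)/def2-SVP; the two other levels are single points on those structures. That leaves your question in two parts. What does going to each of the other levels do to the barrier? And how high is the barrier at each of them?

A word on conventions comes next: what follows is electronic energy at B3LYP-D3(BJ)/def2-SVP in the gas phase wherever nothing else is named, with each barrier counted from the minimum at the reactant end of the path.

Now the shifts, one level at a time. For the M06-2X single points, set against B3LYP-D3(BJ)/def2-SVP, M06-2X/def2-TZVP//B3LYP-D3(BJ)/def2-SVP raises the barrier, counted from the minimum at the reactant end of the path, by 5.2 kcal/mol, both in electronic energy in the gas phase. For the other set of single points, set against B3LYP-D3(BJ)/def2-SVP, ωB97M-V/def2-TZVP//B3LYP-D3(BJ)/def2-SVP raises the barrier, counted from the minimum at the reactant end of the path, by 2.8 kcal/mol, both in electronic energy in the gas phase.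

With the shifts told, the barriers themselves can be given in the same order of levels: the barrier in electronic energy above the minimum at the reactant end of the path in the gas phase, always with the saddle point and the minima on both sides as optimised at B3LYP-D3(BJ)/def2-SVP, comes to 41.8 kcal/mol at B3LYP-D3(BJ)/def2-SVP, 46.9 kcal/mol at M06-2X/def2-TZVP and 44.5 kcal/mol at ωB97M-V/def2-TZVP.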